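`Br[C:9]#[N+:1][O-:2].C[C:6](CO)=[CH2:7]>>C[C@:6]1(CO)[O:2][N:1]=[C:9](Br)[CH2:7]1`

`Br[C:9]#[N+:1][O-:2].CC(=O)[C:6](C)=[CH2:7]>>CC(=O)[C@@:6]1(C)[O:2][N:1]=[C:9](Br)[CH2:7]1`

The two reactions shown share their class: either one, taken from left to right as drawn, is a 1,3-dipolar cycloaddition of a nitrile oxide to an alkene.

Both reactions have the same nitrile oxide as one partner on the left-hand side: a chain of bromine, C9, N1 and O2, with a triple bond C9-N1, a positive formal charge on N1 and a negative one on O2. The other partner in both is an alkene with a double bond C7-C6, in which C7 is a methylene end and C6 bears a methyl group. The right-hand side of each reaction is a single molecule, a five-membered ring of O2, N1, C9, C7 and C6 with no formal charges. Two bonds stand there that the left-hand side lacks: C9-C7 forms, O2-C6 forms, and together they close the ring. No bond between two atoms is gone. C7-C6 drops to a single bond, and C9-N1, a triple bond on the left-hand side, is a double bond on the right-hand side. The one changed group is the other substituent on C6: a hydroxymethyl group in the hydroxymethyl member, an acetyl group in the acetyl member. On the left-hand side it sits on the alkene carbon C6, an atom whose bonds change. On the right-hand side it sits on that same atom, now a ring carbon bonded to O2, C7 and the methyl group. Its own atoms belong to neither new bond.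

Either member's reaction energy is a difference between the separate, relaxed molecules of the two sides: right-hand side less left-hand side; lower means more negative or less positive, and a lower member is named only where the two differ by more than 1.0 kcal/mol; reactants and products keep the structures optimised at B3LYP-D3(BJ)/def2-SVP, at whichever level their energy is computed; the four reaction energies are electronic energies, computed for the gas phase. The reaction energies at B3LYP-D3(BJ)/def2-SVP are -56.8 kcal/mol (the hydroxymethyl member) and -50.9 kcal/mol (the acetyl member); the two differ by 5.9 kcal/mol, with the hydroxymethyl member the lower. The hydroxymethyl member has a reaction energy of -53.1 kcal/mol at B3LYP-D3(BJ)/def2-TZVP, the acetyl member one of -47.5 kcal/mol; the difference comes to 5.6 kcal/mol, and the lower value belongs to the hydroxymethyl member. Subtracting the hydroxymethyl member's reaction energy from the acetyl member's gives the energy of a formal exchange: the acetyl member's reaction forwards, the hydroxymethyl member's backwards. The shifts from B3LYP-D3(BJ)/def2-SVP to B3LYP-D3(BJ)/def2-TZVP are +3.7 kcal/mol (the hydroxymethyl member) and +3.4 kcal/mol (the acetyl member); the difference reads +5.9 kcal/mol at B3LYP-D3(BJ)/def2-SVP and +5.6 kcal/mol at B3LYP-D3(BJ)/def2-TZVP and so changes by 0.3 kcal/mol. In this class, where 935 pairs of 1,017 reactions are counted, signs aside, the median is 4.4 kcal/mol for a reaction energy's shift and 0.5 kcal/mol for a difference's change, and 0.9 kcal/mol bounds the change in eight pairs out of ten; of 676 pairs with a lower member at B3LYP-D3(BJ)/def2-SVP, that member is still the lower at B3LYP-D3(BJ)/def2-TZVP in 591, the other one in none, and the call is too close in 85; the pairs counted for the class include this pair. Given a further pair from this class, take the difference at B3LYP-D3(BJ)/def2-TZVP to be its value at B3LYP-D3(BJ)/def2-SVP: within 0.9 kcal/mol of that value eight times out of ten; the ranking is kept in 591 of 676 ranked pairs; a difference changes by 0.5 kcal/mol in the median, a reaction energy on its own shifts by 4.4 kcal/mol: at least twice as much; the counts compare one setting with the other and give no verdict on either level. Held against that rule, this pair's difference changes by 0.3 kcal/mol, within the rule's 0.9 kcal/mol; at B3LYP-D3(BJ)/def2-SVP as at B3LYP-D3(BJ)/def2-TZVP, the lower reaction energy belongs to the hydroxymethyl member.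

How often such an estimate holds was counted on some computed cases of the class; for further cases it may hold less often.

For steps of this kind the more reliable ωB97M-V/def2-TZVP puts the reaction energy about 12 kcal/mol lower than B3LYP-D3(BJ)/def2-TZVP does.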